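`[CH2:4]=[S+:8][O-:9].C[C:2](C)=[CH:7]c1cccnc1>>C[C:2]1(C)[O:9][S:8][CH2:4][C@@H:7]1c1cccnc1`

`[CH2:4]=[S+:8][O-:9].C[C:2](C)=[CH:7]C=O>>C[C:2]1(C)[O:9][S:8][CH2:4][C@@H:7]1C=O`

The two reactions shown share their class: either one, taken from left to right as drawn, is a 1,3-dipolar cycloaddition of a sulfine (a thiocarbonyl oxide) to an alkene.

One group separates the two reactions: C7 bears a 3-pyridyl group in the 3-pyridyl member and a formyl group in the formyl member. Two molecules stand on the left-hand side of each reaction. One is the sulfine, common to both members, with C4 as its methylene end, S8 as its middle atom and O9 as its terminal oxygen. The other is an alkene with the double bond C7-C2, where C2 bears two methyl groups and C7 bears one hydrogen and the group that differs. One molecule stands on the right-hand side of each reaction, with a five-membered ring running through C2, O9, S8, C4 and C7. Two bonds form, C4-C7 and O9-C2. C4-S8 drops to a single bond, and C7-C2 drops to a single bond. The formal charges drawn on S8 and O9 are gone from the right-hand side. On both sides the group that differs stands directly on C7, an atom whose bonds change: on an alkene carbon at the left, on a ring carbon bonded to C4 and C2 at the right. Within that group, the formyl oxygen lies two bonds from C7 and the pyridine nitrogen three.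

For both members the reaction energy is taken between the separate, relaxed molecules of the two sides, right-hand side less left-hand side; the four numbers rest on the structures optimised in the gas phase; the level B3LYP-D3(BJ)/def2-SVP and electronic energy are common to the four reaction energies; a difference of 1.0 kcal/mol or less is too close to call; above that, the lower reaction energy is the more negative or less positive one.

For the reaction energy in the gas phase the calculation returns -46.4 kcal/mol for the 3-pyridyl member and -42.2 kcal/mol for the formyl member, so that the 3-pyridyl member lies 4.2 kcal/mol lower.

The 3-pyridyl member has a reaction energy of -43.4 kcal/mol in a conductor-like polarizable continuum model of acetonitrile, the formyl member one of -39.4 kcal/mol; the two differ by 4.0 kcal/mol, with the 3-pyridyl member the lower.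

Run the formyl member's reaction forwards and the 3-pyridyl member's backwards, on paper: the energy of that exchange is the formyl member's reaction energy less the 3-pyridyl member's.

From the gas phase to the conductor-like model of acetonitrile, +3.0 kcal/mol is the shift of the 3-pyridyl member's reaction energy and +2.8 kcal/mol that of the formyl member's; the difference between the two changes by 0.2 kcal/mol, from +4.2 kcal/mol to +4.0 kcal/mol.

For this class the count runs over 480 pairs, which draw on 376 reactions: the median sizes are 3.4 kcal/mol for the shift of a reaction energy and 0.6 kcal/mol for the change of a difference; in eight pairs out of ten the change stays at 1.1 kcal/mol or less; for the 374 pairs that can be ranked in the gas phase, the ranking in the conductor-like model of acetonitrile is the same in 338, reversed in none and too close to call in 36; this pair was itself counted.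

On a further pair from this class, take the difference in the conductor-like model of acetonitrile to be its value in the gas phase: within 1.1 kcal/mol of that value eight times out of ten; in 338 of the 374 ranked pairs the lower member stays the same; one reaction energy alone shifts by 3.4 kcal/mol in the median, at least double the 0.6 kcal/mol of a difference; what is measured is the change of medium, not the error of the continuum model.

This pair: a change of 0.2 kcal/mol in the difference, within the 1.1 kcal/mol that covers eight pairs in ten; the ranking is the same both times: the 3-pyridyl member lies lower in the gas phase and in the conductor-like model of acetonitrile.

How often such an estimate holds was counted on some computed cases of the class; for further cases it may hold less often.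

A basis as small as def2-SVP describes oxidised sulfur poorly. On the same geometries the more reliable ωB97M-V/def2-TZVP gives gas-phase reaction energies of -38.5 kcal/mol for the 3-pyridyl member and -35.5 kcal/mol for the formyl member.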